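Reactant end of the path, before any bond has started to change: `[Cl:2][C:9][Cl:4].CC(C)(c1cccc(Cl)c1)[C:8]#[CH:6]>>CC(C)(c1cccc(Cl)c1)[C:8]1=[CH:6][C@:9]1([Cl:2])[Cl:4]`. The step drawn here, read from left to right, is an addition of a singlet carbene to an alkyne (a cyclopropene forms).

Left of the arrow stand two separate molecules. One is `[Cl:2][C:9][Cl:4]`, dichlorocarbene: a lone carbon, C9, holding two chlorines, Cl2 and Cl4, and nothing else. The other is `CC(C)(c1cccc(Cl)c1)[C:8]#[CH:6]`, a terminal alkyne whose triple bond runs between C8 and C6. Right of the arrow stands one molecule, `CC(C)(c1cccc(Cl)c1)[C:8]1=[CH:6][C@:9]1([Cl:2])[Cl:4]`, in which C6, C8 and C9 make up a three-membered ring.

Now the atoms, one at a time. C9 carries both chlorines on the left and both on the right, so neither chlorine leaves. C6 is the end carbon of the alkyne and bears one hydrogen, on both sides of the arrow. C8 is the inner alkyne carbon and bears no hydrogen. Its substituent starts with a quaternary carbon, which holds two methyl groups and a phenyl ring. That ring carries its own chlorine, meta to the point of attachment. This aryl chlorine is a different atom from Cl2 and Cl4, and it stands away from the atoms that react. So the two alkyne ends differ as drawn: C6 has a hydrogen, and C8 has the quaternary carbon right next to it.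

Next, the bonds. Two bonds form, C9-C6 and C9-C8, both running from the carbene carbon to the alkyne carbons, one to each. C6-C8 drops to a double bond: it is drawn triple on the left and double on the right. C9 goes from two neighbours to four: Cl2, Cl4, C6 and C8. In the product, C6 and C8 are the two alkene carbons of the ring, and C9 is its third corner, with the two chlorines on it. No bond to hydrogen changes, the methyl groups and the aryl ring come through as drawn, and the product holds every atom of the two partners.

A bond's progress is the share made of its change in Wiberg bond order from end to end of the path; the energies, electronic, in the gas phase, at B3LYP-D3(BJ)/def2-SVP, count from the complex of the two partners. The barrier comes to 3.4 kcal/mol, the reaction energy to -67.4 kcal/mol. The saddle point in numbers: C9-C6 2.61 Å (bond order 0.26) and C9-C8 2.16 Å (bond order 0.27). There the two forming bonds have come 25% of their way on the mean; in its class, 83 steps computed alike, the median is 25% and eight of ten lie between 19% and 36%: this step lies inside that span. Up to a reaction energy of -66.5 kcal/mol, their median, these steps make up the more downhill half, with saddle points at a median of 25%; the other half at 28%: in this class the bonds have come less far at the saddle points of the more downhill steps; this step is of the more downhill half. Its class beside two others computed alike, in the order of their median reaction energies; each gives that median and the median of how far the bonds have come at the saddle points: this step's own class, 83 steps: -66.5 kcal/mol, 25%; 674 steps of the kind a 1,3-dipolar cycloaddition of a diazo compound to an alkene: -23.3 kcal/mol, 34%; 35 steps of the kind a [2+2] cycloreversion of a beta-lactam to an alkene and an isocyanate: +13.6 kcal/mol, 66%. Within 11 points of the median of this step's class: there lie eight of ten or more of its steps, and so much a next step of the class has to allow for; less far the more downhill that next step is. At the more reliable ωB97M-V/def2-TZVP the median reaction energy for the 1,3-dipolar cycloaddition of a diazo compound to an alkene would be about -31 kcal/mol in place of -23.3 kcal/mol.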